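In `COc1ccc(/[N:9]=[CH:8]/[CH:5]=[C:7](/C)[CH3:2])cc1>>COc1ccc([NH:9]/[CH:8]=[CH:5]\[C:7](C)=[CH2:2])cc1`, H2-N9 forms and H2-C2 breaks as the hydrogen H2 passes from the carbon C2 to the nitrogen N9. The reactant is an imine whose nitrogen N9 is doubly bonded to C8. C8 carries one hydrogen and is singly bonded to C5, which carries one hydrogen of its own and is doubly bonded to C7. C7 bears two methyl groups, and C2 is the carbon of the one drawn cis to C8 across C7-C5. The five atoms N9, C8, C5, C7 and C2 form an open chain, with H2 on one end and the lone substituent of the imine nitrogen beside the other. That substituent is a phenyl ring, attached to N9 and carrying a methoxy group para to the nitrogen. Along the chain, C2-C7 rises to a double bond and C7-C5 drops to a single bond. C5-C8 rises to a double bond, drawn with N9 and C7 cis across it, and C8-N9 drops to a single bond. In the product, N9 bears the former H2 as a new substituent, and C2 is a methylene end on C7.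

The numbers of 38 reactions of our own computing, each, as drawn, a [1,5] sigmatropic shift of hydrogen from a methyl group, cis to the imine carbon and facing the lone pair of nitrogen, to the nitrogen of a 1-azadiene, giving a dienamine, stand together on a card (a summary in numbers, counted over reactions of one class) of this reaction's class; they all start from an aldimine of 3-methylbut-2-enal with a carbon group on nitrogen or an N-methyl aldimine of a 2-substituted 3-methylbut-2-enal. The level is ωB97M-V/def2-TZVP//B3LYP-D3(BJ)/def2-SVP in the gas phase, the energies are electronic, and a barrier counts from the minimum at the reactant end of the path. From 28.1 kcal/mol to 29.5 kcal/mol run the middle eight tenths of the card's barriers; the median of all is 28.9 kcal/mol. For a member left out, the estimate by the others' median lies 0.5 kcal/mol from its calculated barrier on the mean; it comes within two kcal/mol for 100% of the members. Estimated from the other members alone, this reaction's barrier is 28.9 kcal/mol. Calculated, this reaction's barrier is 29.3 kcal/mol. This barrier lies inside the span in which eight of ten of the card's barriers lie. The estimate came out 0.4 kcal/mol too low, a miss about as large as the card's mean error of 0.5 kcal/mol. At the saddle point, eight of ten of the card's reactions show H2-N9 at 1.31 Å to 1.33 Å; estimate 1.32 Å, calculation 1.32 Å; eight of ten of the card's reactions show H2-C2 at 1.39 Å to 1.41 Å; estimate 1.40 Å, calculation 1.41 Å.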